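`Br[C:2]#[N+:5][O-:1].CO[C:7]1=[CH:3]CCCC1`

Let us draw the ring of atoms in which the bonds change: O1, N5, C2, C7 and C3, five atoms at the saddle point. Three of them come from `Br[C:2]#[N+:5][O-:1]`, where the bromine sits on C2 and O1 carries the formal negative charge next to the positive N5. The other two come from `CO[C:7]1=[CH:3]CCCC1`, where C7 bears the methoxy group and C3 bears a hydrogen.

Now we read off what has to happen. C2-C7 forms and O1-C3 forms, two new bonds in all. C2-N5 drops to a double bond as drawn, and C7-C3 drops to a single bond. The product is `CO[C@:7]12CCCC[C@H:3]1[O:1][N:5]=[C:2]2Br`. In it the carbocycle is kept and a new heterocycle is joined to it along C7-C3, with the methoxy group on the junction carbon C7 next to the carbon that holds the bromine.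

All the stationary points we discuss were optimised at B3LYP-D3(BJ)/def2-SVP in the gas phase; the other levels on our board are single points on those structures. What do we want to know? How high is the barrier at the geometry's own level? What does each of the other levels give for it, and which way does each shift go?

Before any energy goes on the board, we fix our convention: barriers are counted from the separated molecules; unless something else is named they are given in electronic energy, in the gas phase, at B3LYP-D3(BJ)/def2-SVP.

For the geometry's own level we write down a barrier of 10.6 kcal/mol in electronic energy above the separated molecules at B3LYP-D3(BJ)/def2-SVP in the gas phase. Beside it, for the whole step, stands a -46.6 kcal/mol reaction energy in electronic energy between the separate, relaxed molecules of the two sides at B3LYP-D3(BJ)/def2-SVP in the gas phase.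

Next we take the level with the related name. The single points yield a barrier of 18.0 kcal/mol in electronic energy above the separated molecules at B3LYP/6-31G(d)//B3LYP-D3(BJ)/def2-SVP in the gas phase. As for the shift, going from B3LYP-D3(BJ)/def2-SVP to B3LYP/6-31G(d)//B3LYP-D3(BJ)/def2-SVP, in electronic energy in the gas phase, raises the barrier, counted from the separated molecules, by 7.4 kcal/mol. The step as a whole comes with a -43.1 kcal/mol reaction energy in electronic energy between the separate, relaxed molecules of the two sides at B3LYP/6-31G(d)//B3LYP-D3(BJ)/def2-SVP in the gas phase.

Then we turn to the remaining level, which shares its basis set with the geometry's own. Here we find a barrier of 16.3 kcal/mol in electronic energy above the separated molecules at ωB97X-D/def2-SVP//B3LYP-D3(BJ)/def2-SVP in the gas phase. For the step as a whole we note a -51.8 kcal/mol reaction energy in electronic energy between the separate, relaxed molecules of the two sides at ωB97X-D/def2-SVP//B3LYP-D3(BJ)/def2-SVP in the gas phase. And for the shift of this last entry, going from B3LYP-D3(BJ)/def2-SVP to ωB97X-D/def2-SVP//B3LYP-D3(BJ)/def2-SVP, in electronic energy in the gas phase, raises the barrier, counted from the separated molecules, by 5.7 kcal/mol.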